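I start with the drawing. `Cc1cc(-c2ccoc2)c[n:6]c1.C[C:8](=[O:2])[O:4][OH:1]>>Cc1cc(-c2ccoc2)c[n+:6]([O-:1])c1.C[C:8]([OH:2])=[O:4]` The pyridine nitrogen N6 carries no substituent, and both ring atoms next to it are carbons bearing hydrogen. The methyl group and the furan ring each stand one carbon further out, on either side of the nitrogen. In the peracid, O1 carries H1 and is bonded to O4. O4 sits on the carbonyl carbon C8, which also bears O2 and a methyl group.

The step drawn here, read from left to right, is an oxidation of a pyridine at nitrogen to its N-oxide by a peracid.

Now I read the changes. N6-O1 forms, and H1-O2 forms. O1-H1 breaks, and O1-O4 breaks. C8-O2 drops to a single bond, and O4-C8 rises to a double bond.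

I have one saddle point to think about. How high is it? Which number do I call the barrier? How far does that number move with the kind of energy? How far does it move with the method?

I need a convention now: what follows is electronic energy at ωB97M-V/def2-TZVP on geometries from B3LYP-D3(BJ)/def2-SVP in the gas phase, with each barrier counted from the separated molecules, wherever nothing else is named. On that footing I write down a barrier that comes to 22.2 kcal/mol in electronic energy above the separated molecules at ωB97M-V/def2-TZVP//B3LYP-D3(BJ)/def2-SVP in the gas phase.

I work through the kinds of energy in turn. The zero-point correction brings me to a barrier that comes to 22.0 kcal/mol in electronic energy with zero-point energy above the separated molecules at ωB97M-V/def2-TZVP//B3LYP-D3(BJ)/def2-SVP in the gas phase. For the thermal step I note a barrier that comes to 22.2 kcal/mol in enthalpy above the separated molecules at ωB97M-V/def2-TZVP//B3LYP-D3(BJ)/def2-SVP in the gas phase.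

The free energy of activation is the gap in Gibbs energy between the saddle point and the reactants, the quantity that rate theory turns into a rate constant. For this step I get a barrier that comes to 31.7 kcal/mol in free energy (harmonic, 1 atm) above the separated molecules at ωB97M-V/def2-TZVP//B3LYP-D3(BJ)/def2-SVP in the gas phase. Now the low modes: I note a barrier that comes to 34.1 kcal/mol in free energy (low modes after Grimme, 1 atm) above the separated molecules at ωB97M-V/def2-TZVP//B3LYP-D3(BJ)/def2-SVP in the gas phase. Then the standard state: the calculation has a barrier that comes to 29.8 kcal/mol in free energy (harmonic, 1 M) above the separated molecules at ωB97M-V/def2-TZVP//B3LYP-D3(BJ)/def2-SVP in the gas phase. With both changes in place I reach a barrier that comes to 32.2 kcal/mol in free energy (low modes after Grimme, 1 M) above the separated molecules at ωB97M-V/def2-TZVP//B3LYP-D3(BJ)/def2-SVP in the gas phase.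

I go back to the bare electronic energy and change the method. How do the methods compare on identical structures? Side by side, with the saddle point and the minima on both sides kept as optimised at B3LYP-D3(BJ)/def2-SVP, the barrier in electronic energy above the separated molecules in the gas phase comes to 11.4 kcal/mol at B3LYP-D3(BJ)/def2-SVP, 12.9 kcal/mol at B3LYP-D3(BJ)/def2-TZVP, 16.8 kcal/mol at PBE0-D3(BJ)/def2-TZVP, 21.7 kcal/mol at ωB97X-D/def2-TZVP and 22.2 kcal/mol at ωB97M-V/def2-TZVP.

I set each one against the method that made the geometries. Going from B3LYP-D3(BJ)/def2-SVP to B3LYP-D3(BJ)/def2-TZVP//B3LYP-D3(BJ)/def2-SVP, in electronic energy in the gas phase, raises the barrier, counted from the separated molecules, by 1.5 kcal/mol. Next, going from B3LYP-D3(BJ)/def2-SVP to PBE0-D3(BJ)/def2-TZVP//B3LYP-D3(BJ)/def2-SVP, in electronic energy in the gas phase, raises the barrier, counted from the separated molecules, by 5.4 kcal/mol. Last, going from B3LYP-D3(BJ)/def2-SVP to ωB97X-D/def2-TZVP//B3LYP-D3(BJ)/def2-SVP, in electronic energy in the gas phase, raises the barrier, counted from the separated molecules, by 10.3 kcal/mol.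

Where does the step lead? The step shows a -32.1 kcal/mol reaction energy in electronic energy between the minima at the two ends of the path at B3LYP-D3(BJ)/def2-SVP in the gas phase. It also shows a -28.8 kcal/mol reaction energy in electronic energy between the minima at the two ends of the path at ωB97M-V/def2-TZVP//B3LYP-D3(BJ)/def2-SVP in the gas phase.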